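Two bonds have to be made in `Br[c:6]1o[cH:1][cH:7][cH:5]1.c1coc(C[CH:9]=[O:4])c1>>Br[C@@:6]12O[C@@H:1]([CH:7]=[CH:5]1)[C@@H:9](Cc1ccco1)[O:4]2`: C1-C9 and C6-O4 form, and no bond is drawn as breaking. In the same step C9-O4 drops to a single bond and C7-C5 rises to a double bond. C1 and C6 belong to the five-membered ring of `Br[c:6]1[cH:5][cH:7][cH:1]o1`, and the bromine stands on C6. C9 and O4 are the carbonyl pair of the partner, `O=CCc1ccco1` in one member and `O=CCF` in the other.

What has been changed? One group: the carbon attached to C9 carries a 2-furyl ring in one member and a fluoro group in the other. That carbon gains no bond, and the group stands one atom away from C9, an atom that gains a bond. What has to be known? Does a group at that distance reach the barrier at all? If it does, does it touch only C1-C9, the bond at C9, or C6-O4 as well? Does the step end somewhere else?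

An answer needs a common scale: unless the sentence names something else, read every energy as electronic energy at ωB97M-V/def2-TZVP on geometries from B3LYP-D3(BJ)/def2-SVP in the gas phase and every barrier as measured from the separated molecules. Now the two barriers: from the 2-furyl member to the fluoro member the barrier in electronic energy above the separated molecules at ωB97M-V/def2-TZVP//B3LYP-D3(BJ)/def2-SVP in the gas phase goes down by 1.4 kcal/mol, from 22.1 kcal/mol to 20.7 kcal/mol.

That number alone leaves the transition states unseen. In each member the reacting atoms form a ring of six atoms there, endo in both. A scale for bonds and atoms is needed too: by bond order is meant the Wiberg bond order in the IAO basis, by charge the IAO charge, at B3LYP-D3(BJ)/def2-SVP.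

The bond at C9 comes up for inspection. Has C1-C9 come further than C6-O4? At the transition state of the 2-furyl member, C1-C9 is further along than C6-O4. Turning to the other partner, at the transition state of the fluoro member, C1-C9 is further along than C6-O4.

What sits on the reacting atom beside the group? The calculation has C9 with a charge of 0.14 e at the transition state of the 2-furyl member and C9 with a charge of 0.12 e at the transition state of the fluoro member.

What of the other atoms, and of the two new bonds as a pair? The two members are about the same in the mean share of their change in bond order that the two forming bonds have made, the charge on C1, the charge on C6, the charge on O4 and the synchronicity, all at the transition state. Where on the path does the saddle point stand? The transition state is central in both members.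

And where does the step end? The reaction energy in electronic energy between the separate, relaxed molecules of the two sides at ωB97M-V/def2-TZVP//B3LYP-D3(BJ)/def2-SVP in the gas phase for the 2-furyl member, -2.8 kcal/mol, and that for the fluoro member, -2.2 kcal/mol, are about the same.

One check is left, the energies of the optimisation itself: the barrier in electronic energy above the separated molecules at B3LYP-D3(BJ)/def2-SVP in the gas phase for the fluoro member, 18.7 kcal/mol, is lower than that for the 2-furyl member, 20.4 kcal/mol.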